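Let us put the step on the board and read the drawing before anything else: `CC(C)O/[CH:3]=[CH:4]/[CH2:2][B:6](F)F>>CC(C)O[C@H:3]([CH:4]=[CH2:2])[B:6](F)F`. On the left, C3 carries the isopropoxy oxygen and one hydrogen, and it is double-bonded to C4. C2 is a methylene group, and it holds B6, a boron atom with two fluorines. On the right, B6 stands on C3, right beside that same oxygen, and C2 is now the methylene end of a vinyl group.

The step drawn here, read from left to right, is a 1,3-borotropic shift of an allylboron compound.

We can count the changes from the drawing alone. B6-C3 forms and B6-C2 breaks in the same step. C2-C4 rises to a double bond, and C4-C3 drops to a single bond.

The saddle point and the minima on both sides were optimised at B3LYP-D3(BJ)/def2-SVP, and every other level we write up today is a single point on those geometries. Three questions go on the board. How high does the saddle point stand above the reactant? How far apart in energy are the reactant and the product? And how far does each number differ from level to level?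

First our bookkeeping: unless something else is named, barriers are counted from the reactant at its lowest located minimum and given in electronic energy, in the gas phase, at B3LYP-D3(BJ)/def2-SVP. We begin where the geometries were found, and the calculation finds a 36.7 kcal/mol barrier at B3LYP-D3(BJ)/def2-SVP in the gas phase, in electronic energy, above the reactant at its lowest located minimum. The two ends of the step come with a 9.7 kcal/mol reaction energy at B3LYP-D3(BJ)/def2-SVP in the gas phase, in electronic energy, between the reactant and the product, each at its lowest located minimum.

Now we go through the other names, one functional at a time, beginning with the name that looks like our starting one. The single points there give a 39.2 kcal/mol barrier at B3LYP/6-31G(d)//B3LYP-D3(BJ)/def2-SVP in the gas phase, in electronic energy, above the reactant at its lowest located minimum. Beside that barrier we write a 10.6 kcal/mol reaction energy at B3LYP/6-31G(d)//B3LYP-D3(BJ)/def2-SVP in the gas phase, in electronic energy, between the reactant and the product, each at its lowest located minimum. Let us mark the shift on the board too: set against B3LYP-D3(BJ)/def2-SVP, B3LYP/6-31G(d)//B3LYP-D3(BJ)/def2-SVP raises the barrier, counted from the reactant at its lowest located minimum, by 2.5 kcal/mol; both barriers are in electronic energy in the gas phase.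

The basis set stays and the functional changes for the next name on our list. The computed value is a 32.6 kcal/mol barrier at PBE0-D3(BJ)/def2-SVP//B3LYP-D3(BJ)/def2-SVP in the gas phase, in electronic energy, above the reactant at its lowest located minimum. For the two ends of the step we note an 11.0 kcal/mol reaction energy at PBE0-D3(BJ)/def2-SVP//B3LYP-D3(BJ)/def2-SVP in the gas phase, in electronic energy, between the reactant and the product, each at its lowest located minimum. Again we mark the shift: set against B3LYP-D3(BJ)/def2-SVP, PBE0-D3(BJ)/def2-SVP//B3LYP-D3(BJ)/def2-SVP lowers the barrier, counted from the reactant at its lowest located minimum, by 4.1 kcal/mol; both barriers are in electronic energy in the gas phase.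

The last name on our list brings another functional and another basis set at once. Its single points give a 35.9 kcal/mol barrier at M06-2X/def2-TZVP//B3LYP-D3(BJ)/def2-SVP in the gas phase, in electronic energy, above the reactant at its lowest located minimum. The reactant and the product stand apart by a 9.8 kcal/mol reaction energy at M06-2X/def2-TZVP//B3LYP-D3(BJ)/def2-SVP in the gas phase, in electronic energy, between the reactant and the product, each at its lowest located minimum. One more mark closes the column: set against B3LYP-D3(BJ)/def2-SVP, M06-2X/def2-TZVP//B3LYP-D3(BJ)/def2-SVP moves the barrier, counted from the reactant at its lowest located minimum, by 0.8 kcal/mol: the two values count as about the same; both barriers are in electronic energy in the gas phase.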